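The forecaster had the drawn structures and the bonds that change, along with the level and the medium. It had no number of the calculation: no energy, no length, no bond order. The drawing is this: `C[C:2](=O)[O:7][N-:4][C:9](=[O:1])[CH2:8]c1ccc(Cl)cc1>>C[C:2](=O)[O-:7].Clc1ccc([CH2:8][N:4]=[C:9]=[O:1])cc1`. As drawn, from left to right, this step is a Lossen rearrangement of an O-acyl hydroxamate anion to an isocyanate and a carboxylate ion.

Start with what the drawing itself shows. N4 carries the formal negative charge and has two neighbours, O7 and the carbonyl carbon C9. O7 is joined to C2, the carbonyl carbon of the acetyl group. C9 carries the double-bonded O1 and the methylene carbon C8, and C8 bears the para-chlorophenyl ring. On the product side C8 is bonded to N4, and N4 is doubly bonded to C9, which keeps O1 in the isocyanate. O7 has left with C2 as acetate. Comparing the two sides gives the drawn changes: C8-N4 forms, while C8-C9 and N4-O7 break.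

From the structures the forecaster reasoned that N4 would expel O7 while C8 moved from C9 to N4, all in a single transition state. It thought that the negative charge on N4 would loosen N4-O7. Acetate should be a very good leaving group. A benzylic carbon should migrate readily, and the chlorine should only slightly reduce that help. The forecaster argued that the ring would stabilise partial positive character at C8 in the bridging structure. On these points the forecaster guessed a figure for the barrier.

At the transition state C8 should sit roughly symmetrically between C9 and N4. The N4-O7 bond should be stretched beyond a normal single bond and should still be interacting. The forecaster guessed a length for C8-N4 and one for N4-O7. It expected the making and the breaking of bonds to be advanced to a like degree. It expected the leaving group to push the saddle point toward neither end, and that would make the transition state central.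

Now the calculation, beginning with the new bond. The product side of the path has C8-N4 measuring 1.45 Å at the product end of the path, and the optimised saddle structure has C8-N4 measuring 2.10 Å at the transition state. The forecast of 2.05 Å for C8-N4 was 0.05 Å too short, which counts as a hit.

The nitrogen-oxygen bond comes next, with N4-O7 measuring 1.46 Å at the reactant end of the path and N4-O7 measuring 2.16 Å at the transition state. The forecast of 1.95 Å for N4-O7 was 0.21 Å too short. Another drawn change concerns the bond to the carbonyl carbon, with C8-C9 measuring 1.54 Å at the reactant end of the path and C8-C9 measuring 1.78 Å at the transition state. There C8 sits nearer to C9 than to N4, less symmetrically than the forecaster expected.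

How high is the climb to this structure? The level is ωB97M-V/def2-TZVP//B3LYP-D3(BJ)/ma-def2-SVP (with p functions on hydrogen) in a conductor-like polarizable continuum model of water and the energies are given in electronic energy, unless something else is named; a barrier is counted from the minimum at the reactant end of the path; the geometries were optimised in that medium too. The calculation gives a barrier of 30.5 kcal/mol in electronic energy above the minimum at the reactant end of the path at ωB97M-V/def2-TZVP//B3LYP-D3(BJ)/ma-def2-SVP (with p functions on hydrogen) in a conductor-like polarizable continuum model of water. The blind forecast of 21.0 kcal/mol for the barrier in electronic energy above the minimum at the reactant end of the path at ωB97M-V/def2-TZVP//B3LYP-D3(BJ)/ma-def2-SVP (with p functions on hydrogen) in a conductor-like polarizable continuum model of water was 9.5 kcal/mol too low. The same path also carries a -27.6 kcal/mol reaction energy in electronic energy between the minima at the two ends of the path at ωB97M-V/def2-TZVP//B3LYP-D3(BJ)/ma-def2-SVP (with p functions on hydrogen) in a conductor-like polarizable continuum model of water.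

What remains is the look of the transition state, and for that the electronic structure is needed. Bond orders are Wiberg bond orders in the IAO basis and charges are IAO charges, at B3LYP-D3(BJ)/ma-def2-SVP (with p functions on hydrogen). The computed structure has a C8-N4 bond order of 0.28 at the transition state, a C8-C9 bond order of 0.52 and an N4-O7 bond order of 0.25. Around these stand a C9-N4 bond order of 1.76, a C9-O1 bond order of 1.61 and a C2-O7 bond order of 1.39. On the departing oxygen the calculation has O7 with a charge of -0.28 e at the reactant end of the path and O7 with a charge of -0.58 e at the transition state. C8-N4 has made 27% of its change in bond order, while C8-C9 has made 45% of its change in bond order. N4-O7 has made 72% of its change in bond order. Bond breaking is thus ahead of bond making, whereas the forecaster expected the two to be advanced to a like degree. On average the three forming and breaking bonds stand at 48% of their change in bond order. The blind forecast that the transition state would be central holds: the saddle point is central.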